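`C[C:6]1(C)[CH:1]=[CH:3][C:4](c2cccnc2)=[CH:8][S:7]1`

What sits on and next to the reacting atoms? Two methyl groups stand on C6, the ring carbon bound to S7, and C6 carries no hydrogen. C8, the other ring neighbour of S7, bears one hydrogen. C4, the next atom along from C8, bears a pyridine ring, joined through the ring carbon that has one carbon between it and the ring nitrogen.

The step as drawn is `C[C:6]1(C)[CH:1]=[CH:3][C:4](c2cccnc2)=[CH:8][S:7]1>>C[C:6](C)=[CH:1]/[CH:3]=[C:4](/c1cccnc1)[CH:8]=[S:7]`.

The step drawn here, read from left to right, is a six-electron ring opening of a 2H-thiopyran, in which the bond from sulfur to the saturated ring carbon breaks, to an open-chain thiocarbonyl compound with a cis middle double bond.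

What are the two molecules? On the left stands a six-membered ring of five carbons and one sulfur, with two double bonds in it. On the right stands an open chain with three double bonds, ending on one side in the two methyl groups and on the other in the sulfur.

Which bonds change? S7-C6 breaks, and no two atoms gain a bond they lacked. S7-C8 rises to a double bond, as do C6-C1 and C3-C4. C1-C3 drops to a single bond, and C4-C8 drops to a single bond.

What do the reacting atoms hold on the product side? S7 has one neighbour, C8. C6 has three: C1 and the two methyl carbons.

The comparison is of electronic energies in the gas phase; by reaction energy is meant the difference between the reactant and the product, each at its lowest located minimum; both levels are run on one set of geometries, from B3LYP-D3(BJ)/def2-SVP.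

The reaction energy of this step is 17.4 kcal/mol at M06-2X/def2-TZVP, 19.0 kcal/mol at ωB97M-V/def2-TZVP; the shift is +1.6 kcal/mol.

Over 290 counted steps of this class, shifts run from +0.8 kcal/mol to +1.7 kcal/mol in eight cases of ten, with a median of +1.4 kcal/mol; among those counted, this step lies inside that span.

For a further step in this class, the estimate of the reaction energy at ωB97M-V/def2-TZVP is the value at M06-2X/def2-TZVP plus 1.4 kcal/mol, allowing 0.6 kcal/mol, as far as that span reaches from the median; it is the shift's spread that the margin measures: how near either level comes to the true value is another matter.

This step by the rule: 17.4 kcal/mol plus 1.4 kcal/mol comes to 18.8 kcal/mol; the value computed at ωB97M-V/def2-TZVP is 19.0 kcal/mol, 0.2 kcal/mol away, inside the margin.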